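The question: how high is the barrier of the step `Clc1cccc([C:5]#[CH:1])c1.C1CO[BH:3]O1>>Clc1cccc([C:5](=[CH2:1])[B:3]2OCCO2)c1`, and what margin belongs on a further step of its class? The alkyne `[CH:1]#[C:5]c1cccc(Cl)c1` ends in the terminal carbon C1, which carries one hydrogen. Its other alkyne carbon, C5, carries no hydrogen and is bonded to a benzene ring. A chlorine stands on that ring, meta to the ring carbon bonded to C5, and both ring positions next to that carbon carry hydrogen. The borane `[BH:3]1OCCO1` is a five-membered ring with two oxygen atoms and two methylene carbons beside its boron. The two methylene carbons are bonded to each other, and each is bonded to one oxygen. The boron, B3, is bonded to both ring oxygens and to H3. The step drawn here, read from left to right, is a hydroboration of an alkyne by a free monomeric borane, boron and hydrogen adding to one side over four centres. Two bonds form and one breaks. C5-B3 forms between the boron and the alkyne carbon that carries the benzene ring. B3-H3 breaks. Its hydrogen forms the new bond C1-H3 at the terminal carbon. The product `[CH2:1]=[C:5]([B:3]1OCCO1)c1cccc(Cl)c1` has a C5-C1 double bond where the alkyne had a triple bond; C5 now bears the benzene ring and B3, C1 bears two hydrogens, the former H3 and the one it carried in the alkyne, and B3 bears C5 and its two ring oxygens. The two barriers are taken from the separated molecules; one level serves throughout, B3LYP-D3(BJ)/def2-SVP, for geometries and harmonic frequencies too; free energies are for ideal gases at 1 atm each, 298.15 K; in this class two molecules meet at the saddle point. To the electronic barrier are added the changes in zero-point energy and thermal enthalpy and the entropy term, which is minus the temperature times the change in entropy. This step's barrier: 30.7 kcal/mol in electronic energy, 43.2 kcal/mol in free energy; the correction is +12.5 kcal/mol. At the saddle point the two partners travel and tumble as one body; the free motion that is lost shows in the entropy term, +12.9 kcal/mol by itself. The median of the corrections over 126 counted steps of this class is +12.8 kcal/mol; between +11.2 kcal/mol and +14.2 kcal/mol lie four of five; the step told here lies inside that range. An estimate for a further step of the class: its electronic barrier and 12.8 kcal/mol on top, give or take 1.6 kcal/mol; at least four counted steps in five bear that out. This step's own sum, 43.5 kcal/mol, misses the computed 43.2 kcal/mol by 0.3 kcal/mol: inside the margin.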